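The forecaster could see the two drawn molecules, the product and the bonds that change. It could see no energy, no length and no bond order of the calculation. The reaction as drawn is `[CH:6]#[N+:8][NH-:2].C[C:3](C#N)=[CH2:5]>>C[C@:3]1(C#N)[CH:6]=[N:8][NH:2][CH2:5]1`.

Who reacts with whom? Partner A is `[CH:6]#[N+:8][NH-:2]`, which bears N2, C6 and N8, and partner B is `[CH2:5]=[C:3](C)C#N`, which bears C3 and C5. In partner A the three labelled atoms stand in a row, with C6 at one end bearing a hydrogen, N8 in the middle with a formal positive charge, and N2 at the other end with a formal negative charge. In partner B the carbon C3 bears a methyl group and a cyano group, while C5 is a methylene end. C6-C3 forms and N2-C5 forms, so a ring closes, and in the product `C[C@]1(C#N)C=NNC1` that ring has five members.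

How high would the barrier be? The forecaster reasoned that the frontier orbitals of the two molecules should lie close to each other. It reasoned that the cyano group should bring the empty orbital of the alkene down. The forecaster thought that the terminal nitrogen should pair well with the terminal carbon, and it expected a process with a small electronic barrier. It reasoned that the free energy should carry an added cost for bringing two separate molecules together in the gas phase, so the free-energy barrier was expected to stand clearly above the electronic one.

What would the saddle point look like? The forecaster expected the bond to the carbon with the cyano and methyl groups to be the harder one to make. It therefore expected that bond to be the longer of the two new bonds, and it expected the bond to the methylene end to be the shorter. The forecaster reasoned that both contacts should still be long and that the alkene should be only partly pyramidalised. It thought that the cycloaddition should release a good deal of energy, and it expected an early transition state.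

Now the geometry. The reacting atoms form a ring of five atoms at the saddle point, and the optimised structure has a C6-C3 distance of 2.37 Å at the transition state. On this carbon-carbon contact, the forecast of 2.35 Å for C6-C3 is 0.02 Å shorter than the calculated value and counts as a hit. The other contact appears with an N2-C5 distance of 2.26 Å. The forecast of 2.15 Å for N2-C5 is 0.11 Å shorter than the calculated value and counts as a hit.

How do the two closures run along the path? The path runs in one stage, and along the path N2-C5 and C6-C3 change together.

What does the climb cost? A word on conventions is needed here: barriers are counted from the separated molecules; unless something else is named they are given in free energy (low modes after Grimme, 1 atm), in the gas phase, at ωB97M-V/def2-TZVP//B3LYP-D3(BJ)/def2-SVP. Each partner has to be bent into shape, and the electronic distortion energy of partner A at B3LYP-D3(BJ)/def2-SVP in the gas phase, 12.3 kcal/mol, is larger than that of partner B, 5.7 kcal/mol. Against this cost stands an electronic interaction energy of -13.3 kcal/mol between the two distorted partners at the transition state at B3LYP-D3(BJ)/def2-SVP in the gas phase. The calculation arrives at a barrier in free energy (low modes after Grimme, 1 atm) above the separated molecules at ωB97M-V/def2-TZVP//B3LYP-D3(BJ)/def2-SVP in the gas phase that comes to 20.8 kcal/mol. For this quantity, the blind forecast of 21.0 kcal/mol for the barrier in free energy (low modes after Grimme, 1 atm) above the separated molecules at ωB97M-V/def2-TZVP//B3LYP-D3(BJ)/def2-SVP in the gas phase lies 0.2 kcal/mol over the calculated value and counts as a hit. The product side lies at a reaction energy of -45.5 kcal/mol in free energy (low modes after Grimme, 1 atm) between the separate, relaxed molecules of the two sides at ωB97M-V/def2-TZVP//B3LYP-D3(BJ)/def2-SVP in the gas phase.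

How far have the bonds come at the saddle point? For what follows, the charges are IAO charges and the bond orders are of Wiberg's kind, in the IAO basis, at B3LYP-D3(BJ)/def2-SVP. In these terms C6-C3 has made 25% of its change in bond order at the transition state, and N2-C5 has made 30% of its change in bond order. The alkene bond of partner B keeps a C3-C5 bond order of 1.56. Regarding the place of the saddle point on the path, the blind forecast that the transition state would be early holds: the saddle point is early.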